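In `C[C:6](=O)[C@@:1]1(C)[CH:4]=[CH:3][C:2](c2ccccc2F)=[CH:8]1>>C[C:6](=O)[C@@H:4]1[C:1](C)=[CH:8][C:2](c2ccccc2F)=[CH:3]1` one bond has to be made and one has to be broken: C6-C4 forms and C6-C1 breaks. The step drawn here, read from left to right, is a [1,5]-sigmatropic shift of an acyl group around a cyclopentadiene ring. The reactant `C[C:6](=O)[C@@:1]1(C)[CH:4]=[CH:3][C:2](c2ccccc2F)=[CH:8]1` is a five-membered carbocycle with two double bonds in the ring, one between C4 and C3 and one between C2 and C8. C1 is the one ring atom with four single bonds. It carries two groups: a methyl group and an acetyl group, attached through the carbonyl carbon C6. C1 is a stereocentre as drawn. Its ring neighbours are C4 and C8, and each of these carries one hydrogen atom, as does C3. C2, which lies between C3 and C8, carries the aryl substituent, a phenyl ring with a fluorine atom at an ortho position.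

The acetyl group is the group that moves. Its carbonyl carbon C6 leaves C1 and attaches to the neighbouring ring atom C4, and its oxygen atom and its methyl group stay on C6. The bonds C6-C1 and C6-C4 both end on C6, so this one atom is shared by the bond that breaks and the bond that forms. The methyl group on C1 stays where it is, and so does the aryl substituent on C2. The ring keeps its five atoms. Around the ring the double bonds shift with the acyl group: C1-C8 rises to a double bond and C3-C2 rises to a double bond, while C4-C3 drops to a single bond and C2-C8 drops to a single bond. The product `C[C:6](=O)[C@H:4]1[CH:3]=[C:2](c2ccccc2F)[CH:8]=[C:1]1C` is again a cyclopentadiene, now with C4 as its one ring atom with four single bonds. C4 bears the acetyl group and its hydrogen atom and is a stereocentre as drawn. C1 is now a doubly bonded ring carbon with the methyl group as its substituent, and C8 and C3 each keep their hydrogen atom.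

Energies are electronic, at B3LYP-D3(BJ)/def2-SVP in the gas phase, counted from the minimum at the reactant end of the path; how far a bond has come means the share made of its change in Wiberg bond order between the path's two ends. 18.7 kcal/mol up to the saddle point, -3.2 kcal/mol from end to end of the path. At the saddle point C6-C4 measures 1.93 Å (bond order 0.41) and C6-C1 measures 1.94 Å (bond order 0.41). There the two forming and breaking bonds have come 49% of their way on the mean; in its class, 97 steps computed alike, the median is 50% and eight of ten lie between 48% and 52%: this step lies at the lower edge of that span, within a point of its end. Up to a reaction energy of -1.7 kcal/mol, their median, these steps make up the half with the lower reaction energies, with saddle points at a median of 49%; the other half at 50%: within a point of each other: in this class the two halves do not part; this step is of the half with the lower reaction energies. Three classes, computed alike and ordered by their median reaction energies, each with that median and, behind it, the median of how far the bonds have come at its saddle points: 78 steps of the kind a Diels-Alder reaction with an alkyne as the dienophile: -54.9 kcal/mol, 29%; 2,118 steps of the kind a Claisen-type [3,3]-sigmatropic rearrangement of an allyl vinyl or allyl aryl ether, sulfide or amine: -16.3 kcal/mol, 44%; this step's own class, 97 steps: -1.7 kcal/mol, 50%. Within 2 points of the median of this step's class: there lie eight of ten or more of its steps, and so much a next step of the class has to allow for.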